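`C[N:9]1[C:6](=[O:2])[C:4](=[O:5])[CH:10]=[C:7]1c1ccco1`

Start with what the drawing shows. The ring has five atoms: N9, C6, C4, C10 and C7. N9 carries a methyl group. C6 and C4 are neighbouring carbonyl carbons, with O2 on C6 and O5 on C4. C10 is a ring carbon bearing one hydrogen, double-bonded to C7, and C7 carries the furan ring. The step as drawn is `C[N:9]1[C:6](=[O:2])[C:4](=[O:5])[CH:10]=[C:7]1c1ccco1>>C/[N:9]=[C:7](\c1ccco1)[CH:10]=[C:4]=[O:5].[C-:6]#[O+:2]`. The step drawn here, read from left to right, is a loss of carbon monoxide from a pyrrole-2,3-dione to an imidoylketene. C6 leaves with O2 as carbon monoxide, and the bonds N9-C6 and C6-C4 break. In the open chain, N9-C7 rises to a double bond, C4-C10 rises to a double bond, and C10-C7 drops to a single bond; in the carbon monoxide, C6-O2 rises to a triple bond.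

From these structures one would expect the two breaking bonds to behave differently. The forecaster reasoned that the link between the two carbonyl carbons C6 and C4 would be weak and cheap to stretch. It expected N9-C6, an amide bond, to resist until the charge on N9 could move into the new imine with C7. So C6-C4 should lengthen first, and N9-C6 should let go only afterwards. The forecaster pictured a path in two stages around one transition state, since the second bond should break past the saddle. It reasoned that breaking the ring into a ketene and carbon monoxide should cost energy, and that the transition state would therefore sit late. The forecaster guessed the barrier as well, and it reasoned that these diones should shed carbon monoxide only on strong heating.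

Now to the path. For everything that comes, energies are given in electronic energy at B3LYP-D3(BJ)/def2-SVP in the gas phase, unless something else is named, and a barrier is counted from the minimum at the reactant end of the path. Likewise, by bond order is meant the Wiberg bond order in the IAO basis, by charge the IAO charge. Look at the two bonds on C6: at 26% of the stretch of the path in which the bonds change the electronic energy at B3LYP-D3(BJ)/def2-SVP in the gas phase is 29.8 kcal/mol above the minimum at the reactant end of the path, with N9-C6 at 1.63 Å (bond order 0.82), C6-C4 at 1.96 Å (0.60).

Where does the transition state lie? The transition state comes at 58% of the stretch of the path in which the bonds change. The blind forecast that the transition state would be late holds: judged by how far the bond changes have come at the transition state, 75% on average (under 40% early, over 60% late), the transition state is late; the per cent of the stretch says where it lies on the way, which is another measure.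

Do the two bonds on C6 change together or one after the other? N9-C6 is half changed at 39% of the stretch of the path in which the bonds change, and C6-C4 is half changed at 40% of that stretch. The blind forecast that C6-C4 would change before N9-C6 along the path stays open: the calculation does not settle it. As for the shape of the path, the forecast that the path would run in two stages does not hold: along the path the bonds change in one stage.

The same two bonds, N9-C6 and C6-C4, come back into view once more: at 99% of the stretch of the path in which the bonds change the electronic energy at B3LYP-D3(BJ)/def2-SVP in the gas phase is 42.8 kcal/mol above the minimum at the reactant end of the path, with N9-C6 at 2.49 Å (bond order 0.12), C6-C4 at 2.87 Å (0.03). The point at 99% of that stretch is not the path's end: its energy stands 3.2 kcal/mol above the minimum at the product end of the path. The step has a 39.6 kcal/mol reaction energy in electronic energy between the minima at the two ends of the path at B3LYP-D3(BJ)/def2-SVP in the gas phase.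

How high is the saddle? The calculation gives a 43.3 kcal/mol barrier in electronic energy above the minimum at the reactant end of the path at ωB97M-V/def2-TZVP//B3LYP-D3(BJ)/def2-SVP in the gas phase. The path itself carries a 46.2 kcal/mol barrier in electronic energy above the minimum at the reactant end of the path at B3LYP-D3(BJ)/def2-SVP in the gas phase. The blind forecast of 36.0 kcal/mol for the barrier in electronic energy above the minimum at the reactant end of the path at B3LYP-D3(BJ)/def2-SVP in the gas phase lies 10.2 kcal/mol under the calculated value. B3LYP-D3(BJ)/def2-SVP puts this step's reaction energy too high: on the same geometries ωB97M-V/def2-TZVP gives +29.8 kcal/mol.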